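Let us start at the reactant end of the path and write down what stands on the board: `Clc1ccccc1[N:6]=[N+:4]=[N-:7].CO/[CH:5]=[CH:2]/[N+](=O)[O-]>>CO[C@H:5]1[N:6](c2ccccc2Cl)[N:4]=[N:7][C@@H:2]1[N+](=O)[O-]`. On the left is the azide, a chain of three nitrogens, N6, N4 and N7, with N6 joined to a benzene ring that carries a chlorine on the neighbouring ring carbon. N4 bears the formal positive charge and N7 the formal negative one. Next to it we have the alkene, C5 and C2 joined by the double bond, with a methoxy group on C5 and a nitro group on C2.

The step drawn here, read from left to right, is a 1,3-dipolar cycloaddition of an azide to an alkene.

Now we read across the arrow, atom by atom. N6 ends up bonded to C5, and N7 ends up bonded to C2. N6-C5 forms, N7-C2 forms, and those two new bonds close a ring of five atoms: C5, N6, N4, N7 and C2. C5-C2 drops to a single bond, and N6-N4 drops to a single bond as well. In the ring as drawn, N6 keeps the chlorophenyl group, C5 keeps the methoxy group and C2 keeps the nitro group, and C5 and C2 are both stereocentres.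

To speak about this path we fix our terms: here the level is B3LYP-D3(BJ)/def2-SVP in the gas phase, energies are told in electronic energy and a barrier is measured from the complex of the two partners, save where something else is named. For the bonds, the charges are IAO charges and the bond orders are of Wiberg's kind, in the IAO basis. Three things are open for us: the place of the transition state, its height, and the progress of the bond changes there.

Where on the path does the transition state lie? 47% of the stretch of the path in which the bonds change lies before the transition state. At that place we look at N6 and C5, and at N7 and C2. The point at 47% of the stretch of the path in which the bonds change has an electronic energy at B3LYP-D3(BJ)/def2-SVP in the gas phase of 20.2 kcal/mol above the complex of the two partners, with 2.05 Å for N6-C5 (bond order 0.36), 2.09 Å for N7-C2 (0.39).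

How high does that transition state stand? The calculation gives a barrier of 20.2 kcal/mol above the complex of the two partners, in electronic energy at B3LYP-D3(BJ)/def2-SVP in the gas phase. Beside it we set a barrier of 23.2 kcal/mol above the complex of the two partners, in electronic energy at ωB97M-V/def2-TZVP//B3LYP-D3(BJ)/def2-SVP in the gas phase.

How far have the bond changes come at the transition state? Judged by how far the bond changes have come at the transition state, 39% on average (under 40% early, over 60% late), the transition state is early; the per cent of the stretch says where it lies on the way, which is another measure. Along the path the bonds change in one stage.

Beyond the transition state we keep our eyes on the same atoms, N6 with C5 and N7 with C2, with N4 between N6 and N7.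

The point at 76% of the stretch of the path in which the bonds change has an electronic energy at B3LYP-D3(BJ)/def2-SVP in the gas phase of 9.7 kcal/mol above the complex of the two partners, with 1.77 Å for N6-C5 (bond order 0.68), 1.77 Å for N7-C2 (0.76).

From the point at 76% of that stretch the energy has 21.9 kcal/mol yet to fall to the minimum at the product end of the path.

For the step as drawn, we have a reaction energy that comes to -12.2 kcal/mol between the minima at the two ends of the path, in electronic energy at B3LYP-D3(BJ)/def2-SVP in the gas phase. On the same geometries the more reliable ωB97M-V/def2-TZVP gives this step a reaction energy of -19.7 kcal/mol.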